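How high is the barrier for `C/[CH:3]=[N+:6](/C)[O-:8].CC(=O)[C:5](C)=[CH2:2]>>CC(=O)[C@:5]1(C)[O:8][N:6](C)[C@@H:3](C)[CH2:2]1`, and how far does that number differ from level to level?

Start with the bonds. Two have to be made, C3-C2 and O8-C5. C3-N6 drops to a single bond, and C2-C5 drops to a single bond. C3 carries a methyl group and a hydrogen, C5 carries a methyl group and the acetyl group, and C2 is the methylene end of the alkene. N6 carries the positive formal charge and O8 the negative one, and the product has neither. The product's new five-membered ring runs through O8, N6, C3, C2 and C5.

The step drawn here, read from left to right, is a 1,3-dipolar cycloaddition of a nitrone to an alkene.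

The saddle point and the minima on both sides were optimised at B3LYP-D3(BJ)/def2-SVP. At the saddle point the reacting atoms form a ring of five atoms, and its shape is endo, with the acetyl group's carbonyl s-cis to the reacting C2-C5 double bond. Two questions stand open. How high does the saddle point lie above the separated molecules? How much energy separates the two sides of the step?

Unless something else is named, an energy here is an electronic energy at B3LYP-D3(BJ)/def2-SVP in the gas phase and a barrier is counted from the separated molecules. For the saddle point, the calculation gives a barrier of 2.4 kcal/mol in electronic energy above the separated molecules at B3LYP-D3(BJ)/def2-SVP in the gas phase. The step as a whole carries a reaction energy of -29.0 kcal/mol in electronic energy between the separate, relaxed molecules of the two sides at B3LYP-D3(BJ)/def2-SVP in the gas phase.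

Now those same structures go to other levels, each of them a single point. What does the saddle point cost there, and what shift does each level bring against the geometry's own level?

The first single point brings a barrier of 12.2 kcal/mol in electronic energy above the separated molecules at B3LYP/6-31G(d)//B3LYP-D3(BJ)/def2-SVP in the gas phase. For the two sides, its companion figure is a reaction energy of -21.9 kcal/mol in electronic energy between the separate, relaxed molecules of the two sides at B3LYP/6-31G(d)//B3LYP-D3(BJ)/def2-SVP in the gas phase. Going from B3LYP-D3(BJ)/def2-SVP to B3LYP/6-31G(d)//B3LYP-D3(BJ)/def2-SVP, in electronic energy in the gas phase, raises the barrier, counted from the separated molecules, by 9.8 kcal/mol.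

Two further single points remain. The second brings a barrier of 11.5 kcal/mol in electronic energy above the separated molecules at ωB97X-D/def2-TZVP//B3LYP-D3(BJ)/def2-SVP in the gas phase. Its companion figure for the two sides is a reaction energy of -28.9 kcal/mol in electronic energy between the separate, relaxed molecules of the two sides at ωB97X-D/def2-TZVP//B3LYP-D3(BJ)/def2-SVP in the gas phase. Going from B3LYP-D3(BJ)/def2-SVP to ωB97X-D/def2-TZVP//B3LYP-D3(BJ)/def2-SVP, in electronic energy in the gas phase, raises the barrier, counted from the separated molecules, by 9.1 kcal/mol.

The third brings a barrier of 10.0 kcal/mol in electronic energy above the separated molecules at ωB97M-V/def2-TZVP//B3LYP-D3(BJ)/def2-SVP in the gas phase. Beside it stands a reaction energy of -33.1 kcal/mol in electronic energy between the separate, relaxed molecules of the two sides at ωB97M-V/def2-TZVP//B3LYP-D3(BJ)/def2-SVP in the gas phase. Going from B3LYP-D3(BJ)/def2-SVP to ωB97M-V/def2-TZVP//B3LYP-D3(BJ)/def2-SVP, in electronic energy in the gas phase, raises the barrier, counted from the separated molecules, by 7.6 kcal/mol.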